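Look at the reaction as drawn, and at which groups sit on the reacting atoms: `c1cc(C2CCC2)cc([C:5]2=[CH:8][C:3](=[O:2])[C:9](=[O:1])[O:7]2)c1>>c1cc(C2CCC2)cc([C:5]([CH:8]=[C:3]=[O:2])=[O:7])c1.[C-:9]#[O+:1]`. The step drawn here, read from left to right, is a loss of carbon monoxide from a furan-2,3-dione to an alpha-oxoketene.

What do you find at C5? You find a benzene ring on it, and that benzene ring carries a cyclobutyl group meta to C5. Beside C5 stands C8, which bears one hydrogen and is joined to C5 by a double bond. The ring of the reactant has five members: C5, C8, C3, C9 and O7. Which atoms carry the carbonyl oxygens? C3 holds O2 and C9 holds O1, and you see that these two carbonyl carbons are bonded to each other. O7 is the ring oxygen, set between C9 and C5.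

Now, which bonds must go? Two bonds break, O7-C9 and C9-C3, and both belong to C9. What leaves? C9 leaves with O1 as carbon monoxide, drawn with a formal negative charge on C9 and a formal positive charge on O1, and the C9-O1 bond rises to a triple bond. What do you draw for the atoms that remain? The O7-C5 bond rises to a double bond, and C5 becomes a ketone carbon bearing the benzene ring and C8. The C8-C5 bond drops to a single bond. The C3-C8 bond rises to a double bond, and C3 becomes the central carbon of the ketene, with double bonds to C8 and O2.

One level serves throughout, B3LYP-D3(BJ)/def2-SVP, and the energies are electronic; every structure stays as optimised in the gas phase; a solvent model changes the energy alone; a barrier is counted from the reactant at its lowest located minimum. For this step a barrier of 32.2 kcal/mol in a conductor-like polarizable continuum model of acetonitrile stands beside one of 33.4 kcal/mol in the SMD (solvation model based on density) continuum model of acetonitrile, a shift of +1.2 kcal/mol with the change of model. With 368 steps of this class counted, the shifts centre on a median of +1.2 kcal/mol, with eight of ten inside +0.9 kcal/mol to +1.5 kcal/mol; this step, itself counted, lies within that span. For a further step that belongs to this class, the barrier in the conductor-like model of acetonitrile plus 1.2 kcal/mol serves as the estimate of the one in the SMD model of acetonitrile; the margin on that is 0.3 kcal/mol, the farthest that the span runs from its median; no error of a continuum model is in that margin, only the spread of the shift. Put to this step, the rule gives 32.2 kcal/mol plus 1.2 kcal/mol, or 33.4 kcal/mol: to the tenth the barrier computed in the SMD model of acetonitrile; had nothing been added, 1.2 kcal/mol would lie between the two.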